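`C1CC1[C:2]#[N+:1][O-:6].CN(C)/[CH:3]=[CH:4]/C#N`

The bonds to be made are C2-C4 and O6-C3, and the bonds to be cut back are C2-N1 and C4-C3, all read from `C1CC1[C:2]#[N+:1][O-:6].CN(C)/[CH:3]=[CH:4]/C#N>>CN(C)[C@@H:3]1[O:6][N:1]=[C:2](C2CC2)[C@H:4]1C#N`. As drawn, from left to right, this step is a 1,3-dipolar cycloaddition of a nitrile oxide to an alkene. Take the nitrile oxide `[O-:6][N+:1]#[C:2]C1CC1` first. Its reacting part is a chain of three atoms: C2, N1 and O6. C2 is triple-bonded to N1, N1 carries the formal plus charge, and O6, joined to N1 by a single bond, carries the formal minus charge. C2 also bears a cyclopropyl group, a three-membered carbon ring that stays untouched as drawn. The alkene `CN(C)/[CH:3]=[CH:4]/C#N` brings C3 and C4, joined by a double bond. C3 bears a dimethylamino group and one hydrogen, C4 bears a cyano group and one hydrogen, and the two groups are drawn trans across the double bond. The carbon end of the chain, C2, meets C4, so C2-C4 forms. The oxygen end, O6, meets C3, so O6-C3 forms. C2-N1 drops to a double bond and C4-C3 drops to a single bond. What is new in the product is a ring through C2, C4, C3, O6 and N1, with no formal charge left on N1 or O6. C3 now bears the dimethylamino group, one hydrogen and O6, C4 bears the cyano group, one hydrogen and C2, and C2 keeps its cyclopropyl group. Both C3 and C4 are drawn as stereocentres. Gas phase, electronic energies, barriers from the separated molecules; the geometries come from B3LYP-D3(BJ)/def2-SVP. The barrier of this step: 6.6 kcal/mol at B3LYP-D3(BJ)/def2-SVP; 10.1 kcal/mol at ωB97M-V/def2-TZVP; the move, +3.5 kcal/mol. For that change the class's median is +4.9 kcal/mol over 1,453 steps computed alike; eight of ten lie between +3.8 kcal/mol and +5.7 kcal/mol; this step lies under the lower end of that span. For a next step of this class computed alike: add the class's median to the barrier at B3LYP-D3(BJ)/def2-SVP and allow for 1.1 kcal/mol: so near the sum came to the barrier at ωB97M-V/def2-TZVP in eight of ten or more of these steps. On this step itself 6.6 kcal/mol with the median added gives 11.5 kcal/mol, 1.4 kcal/mol from the 10.1 kcal/mol at ωB97M-V/def2-TZVP: outside that allowance.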